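The reaction as drawn is `C1CCC(C1)n1c(-c2cc3c(cc2)n(C)cc3)nc2c1[n:1]ccc2.C[CH2:5][Br:4]>>C1C(n2c3[n+:1](cccc3nc2-c2cc3ccn(C)c3cc2)[CH2:5]C)CCC1.[Br-:4]`. In the substrate N1 is a ring nitrogen with no group of its own. One neighbour of N1 is a ring carbon bearing hydrogen. The other is a fusion carbon, and that carbon carries the ring nitrogen bearing the cyclopentyl group. In the bromoethane C5 is a methylene carbon that bears Br4 and a methyl group. As drawn, the step is a halide displacement at carbon by the ring nitrogen of a pyridine-type ring. Two bonds change: N1-C5 forms and C5-Br4 breaks. The product side is a cation with an ethyl group on N1, beside a bromide anion.

From these structures the forecaster reasoned that two neutral partners giving a cation and an anion would have to pay for separating charge through internal electrostatics alone. It expected the lone pair on N1 to make a reasonably good nucleophile. The forecaster argued that the indole-bearing system could spread some of the positive charge. It expected real hindrance from the cyclopentyl side, and the forecaster thought the methyl group on C5 would add further hindrance. The forecaster reasoned that the bromide would have to take up the charge, so C5-Br4 should be strongly stretched at the saddle point. It expected N1-C5 to be close to formed there and slightly long because of the hindrance.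

What do the optimised structures show? The bromoethane has C5-Br4 of length 1.96 Å at the reactant end of the path. The optimised transition state has N1-C5 at 1.95 Å and C5-Br4 at 2.56 Å at the transition state, with N1-C5-Br4 at 163° in the transition state. On the forming bond, the blind guess of 2.02 Å for N1-C5 at the saddle ended up 0.07 Å too long. The guess of 2.55 Å for C5-Br4 lay 0.01 Å too short. The product has N1-C5 measuring 1.50 Å at the product end of the path.

How far has each bond changed at the saddle point? GFN2-xTB supplied charges and Wiberg bond orders. The two bonds show a bond order of 0.39 for N1-C5 at the transition state and a bond order of 0.48 for C5-Br4. Which partner gives electrons? The substrate has given up charge at the transition state, and the bromoethane has taken up charge at the saddle point.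

How high is the step? A neural network potential named OrbMol v2 yielded the energies and geometries. Numbers mean gas-phase free energy (low modes treated after Grimme, 298 K, 1 atm), counted from the partners' complex, unless noted. The calculation gives a barrier of 37.3 kcal/mol. The blind forecast of 30.0 kcal/mol for the barrier turned out 7.3 kcal/mol too low. The path was traced from one initial conformer. The potential was fitted to ωB97M-V/def2-TZVPD.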